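Each carboxyl carbon in this step carries a methyl group and two oxygens: `C[C:6](O)=[O:3].O=[C:1]([OH:7])[CH3:9]>>C[C:6](O)([OH:3])[CH3:9].O=[C:1]=[O:7]`. A class here gathers steps in which the same bonds change; in this step a carbon-carbon bond forms, a hydrogen-oxygen bond forms, a carbon-carbon bond breaks, a hydrogen-oxygen bond breaks, a carbon-oxygen single bond becomes a double bond and a carbon-oxygen double bond becomes a single bond; its fellow members are steps that start from two molecules, from a public data set, recomputed here. The sorting looks at the changing bonds and at which of them share an atom, at nothing beyond in the molecules; the members hold up to 10 non-hydrogen atoms.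

Both reactants are acetic acid, and the two molecules play different parts. In one, the reacting atoms are the carboxyl carbon C6 and its carbonyl oxygen O3, and C6 bears a methyl group and a hydroxyl group beside O3. In the other, the reacting atoms are the methyl carbon C9, the carboxyl carbon C1, the hydroxyl oxygen O7 and its hydrogen H7, and C1 bears a carbonyl oxygen as well. C1-C9 breaks and C9-C6 forms, which hands the methyl group from one carboxyl carbon to the other. H7 passes between two oxygens: O7-H7 breaks and H7-O3 forms. C1-O7 rises to a double bond, and C6-O3 drops to a single bond. At the saddle point the reacting atoms form a ring of six atoms. C6 ends up with a second methyl group and a second hydroxyl group, a geminal diol, and C1 leaves as the carbon of carbon dioxide.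

Both barriers are electronic energies in the gas phase, counted from the separated molecules, on geometries from B3LYP-D3(BJ)/def2-SVP. The barrier of this step: 66.9 kcal/mol at B3LYP/def2-SVP; 60.4 kcal/mol at B3LYP-D3(BJ)/def2-SVP; the move, -6.5 kcal/mol. In its class, 119 steps computed alike, the same change comes to -6.4 kcal/mol in the median and to between -8.1 kcal/mol and -5.0 kcal/mol in eight of ten: this step lies inside that span. What carries over to a next step computed alike is the barrier at B3LYP/def2-SVP plus the class's median, with an allowance of 1.7 kcal/mol, as an estimate of the barrier at B3LYP-D3(BJ)/def2-SVP: in the class itself that held for eight of ten or more of the steps. With nothing added this step's barrier at B3LYP/def2-SVP lies 6.5 kcal/mol from the one at B3LYP-D3(BJ)/def2-SVP; the class's median brings it to 60.5 kcal/mol, which is 0.1 kcal/mol off: within the allowance. The 119 steps counted include this step.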